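Two bonds have to be broken in `COC(=O)[C:5]1=[CH:4][C@H:8]2[C@@H](SC)C[C@@H:3]1[O:6][C:1]2=O>>COC(=O)[C:5]1=[CH:3]C[C@H](SC)[CH:8]=[CH:4]1.O=[C:1]=[O:6]`: C8-C1 and C3-O6, and no new bond is made between atoms that were apart. As drawn, from left to right, this step is a retro-Diels-Alder loss of carbon dioxide from the bicyclic adduct of a 2-pyrone and an alkene. The reactant is a bicycle with C3 and C8 as its bridgeheads, each bearing one hydrogen, and three two-atom bridges run between them. One bridge is the lactone: O6 sits on C3, the carbonyl carbon C1 sits on C8, and O6 and C1 are bonded to each other. Another bridge is the double bond C4-C5, with C4 on C8 and C5 on C3; C4 bears a hydrogen and C5 bears the methyl ester group. The third bridge is a saturated pair of carbons: a methylene on C3 and, on C8, a carbon bearing a hydrogen and the methylthio group. Any two bridges, closed through the bridgeheads, make a six-membered ring. The lactone bridge leaves as carbon dioxide, in which C1 bears two oxygens and O6-C1 rises to a double bond. In the six-membered carbon ring left behind, C8-C4 rises to a double bond, C5-C3 rises to a double bond, and C4-C5 drops to a single bond. C8 and C3 are now alkene carbons, each with one hydrogen, and the two new double bonds are joined through C4-C5. Counted from the reactant at its lowest located minimum: electronic energies, gas phase, geometries from B3LYP-D3(BJ)/def2-SVP throughout. -1.5 kcal/mol: by so much this step's barrier moves from B3LYP/def2-SVP, 32.3 kcal/mol, to B3LYP-D3(BJ)/def2-SVP, 30.8 kcal/mol. Its class, 244 steps computed alike, has a median of -0.3 kcal/mol for that change, with eight of ten from -0.7 kcal/mol to +0.2 kcal/mol: this step lies under the lower end of that span. A small median move, -0.3 kcal/mol: the allowance is what to mind; what carries over to a next step computed alike is the barrier at B3LYP/def2-SVP plus the class's median, with an allowance of 0.5 kcal/mol, as an estimate of the barrier at B3LYP-D3(BJ)/def2-SVP: it held in eight of ten or more of these steps. If nothing is added, this step's barrier at B3LYP/def2-SVP is 1.5 kcal/mol off the one at B3LYP-D3(BJ)/def2-SVP; with the median added the sum reads 32.0 kcal/mol and misses by 1.2 kcal/mol: outside the allowance. This step is one of the 244 steps counted. B3LYP-D3(BJ)/def2-SVP puts this step's barrier too low: on the same geometries ωB97M-V/def2-TZVP gives 37.9 kcal/mol.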